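Which bonds change in this rearrangement of one molecule, and what barrier does the calculation give for it? As drawn, a methoxy group and a ketenimine end sit on the reacting atoms of `C=[C:2](C[CH:6]=[C:4]=N)[O:5]C>>[H]/N=[C:4](\[O:5]C)[CH:6]1C[C:2]1=C`. A carbon-carbon bond forms, a carbon-oxygen bond forms, a carbon-oxygen bond breaks and a carbon-carbon double bond becomes a single bond: this step and the other members of its class, steps that start from one molecule, taken from a public data set and computed anew, share this pattern of bonds. Of a structure only the changing bonds, and which of them have an atom in common, decide on membership; 10 non-hydrogen atoms is the largest member's size. The reactant is an enol ether with a ketenimine at the end of its side chain. C2 is the alkene carbon that bears the methoxy group through O5; a terminal methylene is double-bonded to it, and a methylene link joins it to C6. C6 carries one hydrogen and is double-bonded to C4, and C4 is double-bonded in turn to a nitrogen bearing one hydrogen. The methyl group stands on O5. In the step, O5 passes from C2 to C4: the C2-O5 bond breaks and the O5-C4 bond forms. C2-C6 forms as a new bond, and C6-C4 drops to a single bond. At the saddle point the reacting atoms C2, O5, C4 and C6 form a ring of four atoms. The product is a methylenecyclopropane: its new three-membered ring holds C2, C6 and the former methylene link, and the terminal methylene on C2 is now exocyclic. C6 bears C4 as a substituent on that ring, and C4 is now an imidate carbon with the methoxy group and a double bond to the nitrogen. Barriers from the minimum at the reactant end of the path, in electronic energy, in the gas phase, on geometries optimised at B3LYP-D3(BJ)/def2-SVP. At B3LYP/def2-SVP this step's barrier is 64.4 kcal/mol, at B3LYP-D3(BJ)/def2-SVP 64.0 kcal/mol: a move by -0.4 kcal/mol. That move has a median of -0.6 kcal/mol in its class (125 steps computed alike) and runs from -1.5 kcal/mol to +0.1 kcal/mol in eight of ten: this step lies inside that span. Here the allowance outweighs the class's median move, -0.6 kcal/mol; for a next step of this class computed alike, add the class's median to its barrier at B3LYP/def2-SVP and allow 0.9 kcal/mol either way for the barrier at B3LYP-D3(BJ)/def2-SVP: eight of ten or more of the counted steps lay inside. This step's own barriers, 64.4 kcal/mol at B3LYP/def2-SVP and 64.0 kcal/mol at B3LYP-D3(BJ)/def2-SVP, differ by 0.4 kcal/mol; the sum with the median, 63.8 kcal/mol, is 0.2 kcal/mol off, within the allowance. This step belongs to the 125 steps counted.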